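Start with what the drawings alone can vouch for. The azide `[N-:8]=[N+:6]=[N:1]c1c(F)c(F)c(F)c(F)c1F` carries a pentafluorophenyl group on N1, and the azide `CS(=O)(=O)[N:1]=[N+:6]=[N-:8]` carries a methylsulfonyl group on the same atom. Each group is bound directly to N1: through a ring carbon in one member, through sulfur in the other. N6 stands between N1 and N8. The alkyne `[CH:4]#[C:9]c1ccoc1` is common to both and has a furan ring on C9 and a hydrogen on C4. The reaction as drawn is `Fc1c(F)c(F)c([N:1]=[N+:6]=[N-:8])c(F)c1F.c1cc([C:9]#[CH:4])co1>>Fc1c(F)c(F)c(-[n:1]2[n:6][n:8][c:9](-c3ccoc3)[cH:4]2)c(F)c1F`, and its counterpart is `CS(=O)(=O)[N:1]=[N+:6]=[N-:8].c1cc([C:9]#[CH:4])co1>>CS(=O)(=O)[n:1]1[n:6][n:8][c:9](-c2ccoc2)[cH:4]1`. Two bonds form, N1-C4 and N8-C9. The group that varies therefore sits on an atom that forms a new bond.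

What should swapping one group for the other do? The forecaster reasoned that the barrier would depend chiefly on how electron-poor the azide is. The forecaster judged that the methylsulfonyl group would pull strongly on the azide and lower its empty orbital. It reasoned that this azide should also bend easily at N1. The forecaster argued that the pentafluorophenyl group would have part of its pull diluted across the ring. It thought that bending should also cost this azide some conjugation with the ring. The forecaster concluded that the methylsulfonyl member would have the lower barrier and that a clear gap would separate the two.

The setting, unless another is named: electronic energy, ωB97M-V/def2-TZVP//B3LYP-D3(BJ)/def2-SVP, the gas phase, with a barrier measured from the separated molecules. Turning to the two barriers, the blind forecast that the methylsulfonyl member would have the lower barrier does not hold: the barrier in electronic energy above the separated molecules at ωB97M-V/def2-TZVP//B3LYP-D3(BJ)/def2-SVP in the gas phase for the methylsulfonyl member, 19.9 kcal/mol, is higher than that for the pentafluorophenyl member, 18.0 kcal/mol. The blind forecast of 2.5 kcal/mol for the gap by which the methylsulfonyl member would lie below the other, both barriers taken in electronic energy above the separated molecules at ωB97M-V/def2-TZVP//B3LYP-D3(BJ)/def2-SVP in the gas phase, came out 4.4 kcal/mol too large. How much actually separates the members? In the calculation, the barrier in electronic energy above the separated molecules at ωB97M-V/def2-TZVP//B3LYP-D3(BJ)/def2-SVP in the gas phase of the pentafluorophenyl member lies 1.9 kcal/mol below that of the methylsulfonyl member. Does the sign depend on the method chosen? The barrier in electronic energy above the separated molecules at B3LYP-D3(BJ)/def2-SVP in the gas phase for the pentafluorophenyl member, 11.8 kcal/mol, is lower than that for the methylsulfonyl member, 13.7 kcal/mol.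

An energy alone leaves open what happens at the reacting atoms. The bond orders are of Wiberg's kind, in the IAO basis and the charges are IAO charges, at B3LYP-D3(BJ)/def2-SVP. The group stands on N1. The bond to ask about now is N1-C4. In the optimised structures, N1-C4 at the transition state of the methylsulfonyl member, 2.16 Å, is shorter than that bond at the transition state of the pentafluorophenyl member, 2.21 Å. What about the bond at the other end of the azide? There, N8-C9 at the transition state of the methylsulfonyl member, 2.23 Å, is longer than that bond at the transition state of the pentafluorophenyl member, 2.15 Å. Read within each member, N8-C9 at the transition state of the methylsulfonyl member, 2.23 Å, is longer than N1-C4, 2.16 Å, while N8-C9 at the transition state of the pentafluorophenyl member, 2.15 Å, is shorter than N1-C4, 2.21 Å. Do these distances settle how far each bond has come? N1-C4 and N8-C9 are about equally far along at the transition state of the methylsulfonyl member, and at the transition state of the pentafluorophenyl member, N8-C9 and N1-C4 are about equally far along. As for the place on the path, the transition state is early in both members.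

What of the atom that carries the group? The charge on N1 at the transition state of the methylsulfonyl member, -0.45 e, is more negative than that at the transition state of the pentafluorophenyl member, -0.17 e. Elsewhere in the reacting atoms, the two members are about the same in the charge on N8, the charge on C4 and the charge on C9, all at the transition state. Where does the step end? The reaction energy in electronic energy between the separate, relaxed molecules of the two sides at ωB97M-V/def2-TZVP//B3LYP-D3(BJ)/def2-SVP in the gas phase for the methylsulfonyl member, -66.4 kcal/mol, is higher than that for the pentafluorophenyl member, -70.5 kcal/mol.

And the N8-C9 distance at the transition state, set beside the barrier?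

In this pair the lower barrier in electronic energy above the separated molecules at ωB97M-V/def2-TZVP//B3LYP-D3(BJ)/def2-SVP in the gas phase goes with the shorter N8-C9 distance at the transition state.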